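Two bonds to make in `COC(=O)[CH:7]=[N+:4]=[N-:6].CCS[CH:8]=[CH2:1]>>CCS[C@H:8]1[N:6]=[N:4][C@@H:7](C(=O)OC)[CH2:1]1`: C7-C1 and N6-C8. The step drawn here, read from left to right, is a 1,3-dipolar cycloaddition of a diazo compound to an alkene.

Reading the drawing: C7 carries a hydrogen and the ester group and is bonded to N4, the central nitrogen, with N6 at the end of the chain. C8 carries the ethylthio group through its sulfur, and C1 is the methylene end of the alkene. C7 bonds to C1 and N6 bonds to C8, so a five-membered ring closes, running C8, N6, N4, C7, C1 and back to C8. C7-N4 drops to a single bond. C1-C8 drops to a single bond. N4-N6 is drawn double on both sides, and no bond is drawn as breaking outright.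

The saddle point of this step and the minima on both sides were optimised at B3LYP-D3(BJ)/def2-SVP, and every other level here is a single point on those geometries. At the saddle point the reacting atoms form a ring of five atoms, and the carbonyl group on C7 is s-cis, its oxygen on the same side of its bond to C7 as the double bond C7-N4.

What I want to pin down for later: what does another basis set do to this barrier, what does another functional do to it, and how high is the barrier at each level?

What follows is electronic energy at B3LYP-D3(BJ)/def2-SVP in the gas phase, with each barrier counted from the separated molecules, wherever nothing else is named. Basis set comes first, with the functional kept. From B3LYP-D3(BJ)/def2-SVP to B3LYP-D3(BJ)/def2-TZVP//B3LYP-D3(BJ)/def2-SVP the barrier, counted from the separated molecules, rises by 3.8 kcal/mol; both barriers are in electronic energy in the gas phase. Now the functional, with the basis set kept. From B3LYP-D3(BJ)/def2-SVP to ωB97X-D/def2-SVP//B3LYP-D3(BJ)/def2-SVP the barrier, counted from the separated molecules, rises by 4.2 kcal/mol; both barriers are in electronic energy in the gas phase.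

With the shifts noted, on to the barriers themselves, in the same order of levels. In the calculation, one set of structures, the saddle point and the minima on both sides as optimised at B3LYP-D3(BJ)/def2-SVP, gives a barrier in electronic energy above the separated molecules in the gas phase of 16.0 kcal/mol at B3LYP-D3(BJ)/def2-SVP, 19.8 kcal/mol at B3LYP-D3(BJ)/def2-TZVP and 20.2 kcal/mol at ωB97X-D/def2-SVP.

What about the product side of the step? The calculation arrives at a reaction energy of -27.5 kcal/mol at B3LYP-D3(BJ)/def2-SVP in the gas phase, in electronic energy, between the separate, relaxed molecules of the two sides. Next comes a reaction energy of -21.8 kcal/mol at B3LYP-D3(BJ)/def2-TZVP//B3LYP-D3(BJ)/def2-SVP in the gas phase, in electronic energy, between the separate, relaxed molecules of the two sides. Last stands a reaction energy of -33.6 kcal/mol at ωB97X-D/def2-SVP//B3LYP-D3(BJ)/def2-SVP in the gas phase, in electronic energy, between the separate, relaxed molecules of the two sides. Outside that comparison, ωB97M-V/def2-TZVP, which benchmarks usually find more accurate, gives this step a reaction energy of -31.5 kcal/mol on the same geometries.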